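`O=[S:7]1(=O)[CH2:4][CH:8]=[CH:5][C@H:1]1F`

Two bonds have to break, C4-S7 and C1-S7, in the reaction `O=[S:7]1(=O)[CH2:4][CH:8]=[CH:5][C@H:1]1F>>O=[S:7]=O.F/[CH:1]=[CH:5]/[CH:8]=[CH2:4]`. As drawn, from left to right, this step is a cheletropic loss of sulfur dioxide from a 3-sulfolene to a diene. The reactant is a five-membered ring of S7, C4, C8, C5 and C1, with two doubly bonded oxygens on S7 and a double bond between C8 and C5. C4 is a methylene carbon bearing two hydrogens. C1 carries one hydrogen and one fluorine and is the stereocentre of the ring. On the product side stand two separate molecules: sulfur dioxide, with S7 between its two oxygens, and an open chain of four carbons in the sequence C1, C5, C8, C4, with fluorine on C1. No atom pair is newly joined there. C4-C8 rises to a double bond, C5-C1 rises to a double bond, and C8-C5 drops to a single bond. Across C5-C1 the fluorine and C8 are drawn trans, and C1 is no longer a stereocentre. Only the level of the energy changes: the geometries are those of B3LYP-D3(BJ)/def2-SVP; a reaction energy is the difference between the separate, relaxed molecules of the two sides; electronic energies in the gas phase are used throughout. The reaction energy of this step is -0.1 kcal/mol at B3LYP-D3(BJ)/def2-SVP, 6.2 kcal/mol at B3LYP-D3(BJ)/def2-TZVP, a shift of +6.3 kcal/mol; the reaction energy's sign turns between the two levels. Among the 493 steps counted for this class, the shift has a median of +4.1 kcal/mol, eight of ten from +2.3 kcal/mol to +5.6 kcal/mol; this step is among those counted and lies over that span. For a further step in this class, add 4.1 kcal/mol to its reaction energy at B3LYP-D3(BJ)/def2-SVP to estimate the one at B3LYP-D3(BJ)/def2-TZVP, allowing 1.8 kcal/mol (how far the span above reaches from its median); the margin tells how well the one level can stand in for the other in this class, not how accurate either is. For this step the rule yields -0.1 kcal/mol plus 4.1 kcal/mol, that is 4.0 kcal/mol, against 6.2 kcal/mol at B3LYP-D3(BJ)/def2-TZVP; 2.2 kcal/mol apart, outside the margin.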